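`O=[C:1]=[CH:5]Br.CC(C)[C:7](C)=[C:6]=O`

Bromine and hydrogen sit on C5 of `O=[C:1]=[CH:5]Br`, next to the ketene carbon C1, which bears the oxygen of that molecule. A methyl group and an isopropyl group sit on C7 of `CC(C)[C:7](C)=[C:6]=O`, next to the ketene carbon C6, which bears the other oxygen. The product as drawn is `CC(C)[C@:7]1(C)[C:1](=O)[C@@H:5](Br)[C:6]1=O`.

As drawn, from left to right, this step is a [2+2] cycloaddition of two ketenes to a cyclobutane-1,3-dione.

Which atoms of one molecule meet which atoms of the other? Two bonds form between the molecules. C5-C6 joins the carbon that bears the bromine to the carbonyl carbon of the other molecule, and C1-C7 joins the carbonyl carbon of the bromine compound to the carbon that bears the methyl and isopropyl groups. Each new bond thus links the substituted end of one ketene to the carbonyl end of the other.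

What becomes of the double bonds? In each ketene the carbon-carbon double bond is the one that changes: C5-C1 drops to a single bond, and C7-C6 drops to a single bond. The carbon-oxygen bonds at C1 and C6 are drawn double on both sides of the arrow.

What is new in the product? A four-membered ring of carbon atoms has closed, with the two carbonyl carbons C1 and C6 on opposite corners. C5 now bears hydrogen, bromine and two ring carbons, and C7 bears methyl, isopropyl and two ring carbons. Both C5 and C7 are drawn as stereocentres.

Gas phase, electronic energies, barriers from the separated molecules; the geometries come from B3LYP-D3(BJ)/def2-SVP.

The barrier of this step: 25.4 kcal/mol at B3LYP/def2-SVP; 18.2 kcal/mol at B3LYP-D3(BJ)/def2-SVP; the move, -7.2 kcal/mol.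

Among the 99 steps of its class computed alike the median move is -6.1 kcal/mol; between -8.0 kcal/mol and -4.8 kcal/mol lie eight of ten: this step lies inside that span.

The barrier at B3LYP/def2-SVP with the class's median added came within 1.9 kcal/mol of the barrier at B3LYP-D3(BJ)/def2-SVP in eight of ten or more of these steps: allow for as much on a next step of the class.

For this step too the sum came within the allowance: 19.3 kcal/mol, 1.1 kcal/mol from its barrier at B3LYP-D3(BJ)/def2-SVP.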